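How high is the barrier of this step, and how much does that figure depend on the way it is calculated?

Let us begin with what sits at the reacting atoms in `[CH3:5][OH:8].COC(C[C:3](C)=[O:7])OC>>[CH2:5]=[O:8].COC(C[C@@H:3](C)[OH:7])OC`. As drawn, from left to right, this step is an uncatalysed transfer of two hydrogens from an alcohol to a carbonyl group.

On the left stand two molecules, neither with a ring or a formal charge. The alcohol is methanol, `[CH3:5][OH:8]`. Its carbon, C5, bears three hydrogens, H5 among them, and the oxygen O8, and O8 bears H8. So the two hydrogens that travel start on neighbouring atoms, one on carbon and one on oxygen.

The other molecule is the ketone `COC(C[C:3](C)=[O:7])OC`. Its carbonyl group is C3 and O7. C3 bears a methyl group on one side and a methylene group on the other. Beyond that methylene group stands a carbon with two methoxy groups, and none of its atoms carries a label. The two receiving atoms, C3 and O7, are neighbours as well.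

Now read across the arrow. Two bonds form and two break. H5 passes from C5 to C3: H5-C5 breaks and H5-C3 forms. H8 passes from O8 to O7: O8-H8 breaks and H8-O7 forms. C5-O8 rises to a double bond, and C3-O7 drops to a single bond.

The right side holds formaldehyde, `[CH2:5]=[O:8]`, in which C5 now bears two hydrogens, and the secondary alcohol `COC(C[C@@H:3](C)[OH:7])OC`. In that alcohol C3 now bears the former H5 and a hydroxyl group, and it is a stereocentre, drawn in one configuration.

Counted from the separated molecules: electronic energies, gas phase, geometries from B3LYP-D3(BJ)/def2-SVP throughout. The barrier of this step: 30.1 kcal/mol at M06-2X/def2-TZVP; 31.6 kcal/mol at ωB97M-V/def2-TZVP; the move, +1.5 kcal/mol. That move has a median of +1.3 kcal/mol in its class (92 steps computed alike) and runs from +0.9 kcal/mol to +1.6 kcal/mol in eight of ten: this step lies inside that span. Add the class's median to a barrier at M06-2X/def2-TZVP: in eight of ten or more of these steps the sum lay within 0.4 kcal/mol of the barrier at ωB97M-V/def2-TZVP; on a next step of the class allow for as much. On this step itself 30.1 kcal/mol with the median added gives 31.4 kcal/mol, 0.2 kcal/mol from the 31.6 kcal/mol at ωB97M-V/def2-TZVP: within that allowance; without the median added the miss is 1.5 kcal/mol; this step is one of the 92 steps counted.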